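`O=[C:4]1[CH2:5]/[C:1](=C\OC(F)(F)F)[O:7]1`

Read as drawn, the reactant is a four-membered ring of C4, C5, C1 and O7 that carries one carbonyl oxygen and one exocyclic alkylidene group: `O=[C:4]1[CH2:5]/[C:1](=C\OC(F)(F)F)[O:7]1>>O=[C:4]=[CH2:5].FC(F)(F)OC=[C:1]=[O:7]`. The step drawn here, read from left to right, is a [2+2] cycloreversion of a 4-alkylidene beta-lactone to two ketenes.

C4 is the carbonyl carbon of the ring: it bears the exocyclic oxygen and is bonded to the ring oxygen O7 and to C5. C5 is a methylene carbon, with two hydrogens and no further substituent. C1 stands between C5 and O7 and bears the exocyclic carbon-carbon double bond. The other carbon of that double bond carries one hydrogen and a trifluoromethoxy group, whose oxygen links it to the trifluoromethyl carbon. O7 therefore joins two carbons of the ring, C4 and C1, and each of these two carbons is doubly bonded to an atom outside the ring.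

Two bonds break, C5-C1 and C4-O7, and they lie on opposite sides of the ring, with no atom in common. The two remaining ring bonds change as well: C5-C4 rises to a double bond, and O7-C1 rises to a double bond. The ring is gone in the products. C4 and C5 make up the parent ketene `[CH2:5]=[C:4]=O`, where C4 now bears two double bonds. C1 and O7 belong to the substituted ketene `[O:7]=[C:1]=COC(F)(F)F`, where C1 now bears a double bond to O7 and its double bond to the carbon that holds the trifluoromethoxy group.

Geometries from B3LYP-D3(BJ)/def2-SVP; on them electronic energies in the gas phase, barriers from the reactant at its lowest located minimum. This step's barrier is 45.9 kcal/mol at B3LYP/def2-SVP and 44.1 kcal/mol at B3LYP-D3(BJ)/def2-SVP: it moves by -1.8 kcal/mol. Its class, 42 steps computed alike, has a median of -1.3 kcal/mol for that change, with eight of ten from -1.9 kcal/mol to -1.0 kcal/mol: this step lies inside that span. A next step of this class computed alike: its barrier at B3LYP/def2-SVP plus the class's median, give or take 0.6 kcal/mol, is what to expect at B3LYP-D3(BJ)/def2-SVP: it held in eight of ten or more of these steps. This step's own sum, 44.6 kcal/mol, misses its barrier at B3LYP-D3(BJ)/def2-SVP by 0.5 kcal/mol: within the allowance; taken as it is, the barrier at B3LYP/def2-SVP misses that at B3LYP-D3(BJ)/def2-SVP by 1.8 kcal/mol; this step is one of the 42 steps counted.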